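Which groups sit on the reacting atoms in `C=C/[CH:8]=[N+:9](/C)[O-:5].C[N:3]=[CH2:7]>>C=C[C@H:8]1[N:9](C)[O:5][CH2:7][N:3]1C`? The step drawn here, read from left to right, is a 1,3-dipolar cycloaddition of a nitrone to an imine.

On the nitrone side, C8 carries a vinyl group and one hydrogen and is double-bonded to N9. N9 bears a methyl group and O5, with a formal positive charge on N9 and a formal negative charge on O5. On the imine side, N3 bears a methyl group and is double-bonded to C7, a methylene end.

What stands on the product side? It is one neutral molecule, a five-membered ring that runs from C8 through N9, O5, C7 and N3 back to C8. C8 is drawn there as a stereocentre.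

Which bonds change between the two sides? C8-N3 and O5-C7 are the new bonds. C8-N9 drops to a single bond, and N3-C7 drops to a single bond.

By reaction energy is meant the difference between the separate, relaxed molecules of the two sides; the geometries come from B3LYP-D3(BJ)/def2-SVP and stay the same at both levels; electronic energies in the gas phase are used throughout.

At B3LYP-D3(BJ)/def2-SVP this step's reaction energy is -15.6 kcal/mol; at ωB97M-V/def2-TZVP it is -21.7 kcal/mol: a shift of -6.1 kcal/mol.

Over 73 counted steps of this class, the median shift is -2.9 kcal/mol and eight of ten fall between -5.4 kcal/mol and -1.5 kcal/mol; this step, one of those counted, lies under that span.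

For a further step of this class, take 2.9 kcal/mol off its reaction energy at B3LYP-D3(BJ)/def2-SVP to estimate the one at ωB97M-V/def2-TZVP; the margin is 2.5 kcal/mol (how far the span above reaches from its median); the margin is on the shift between the two levels alone, not on how accurate either level is.

Applied to this step, the rule turns -15.6 kcal/mol into -18.5 kcal/mol (less 2.9 kcal/mol), where ωB97M-V/def2-TZVP gives -21.7 kcal/mol, a gap of 3.2 kcal/mol, outside the margin.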